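`C=C/[CH:3]=[C:7](C(N)=O)\[CH:5]=[CH:8]/[CH3:9]`

The bonds we have to make and break are H9-C3 and H9-C9, so let us draw them out: `C=C/[CH:3]=[C:7](C(N)=O)\[CH:5]=[CH:8]/[CH3:9]>>C=C[CH2:3]/[C:7](C(N)=O)=[CH:5]\[CH:8]=[CH2:9]`. H9-C9 breaks and H9-C3 forms. Between those two carbons lies the chain C9, C8, C5, C7, C3, and the double bonds have to change places along it. C9-C8 rises to a double bond and so does C5-C7, while C8-C5 drops to a single bond and so does C7-C3. C9 begins as a methyl carbon and ends as a methylene end. The amide group stays on C7 throughout. The step drawn here, read from left to right, is a [1,5]-sigmatropic hydrogen shift.

So what do we mean when we say "the barrier" of this step? How high is it in bare electronic energy? Where does it stand once we change the kind of energy, then the level, then the medium?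

We need a convention: the level is ωB97M-V/def2-TZVP//B3LYP-D3(BJ)/def2-SVP in the gas phase, the energies are given in electronic energy and a barrier is counted from the reactant at its lowest located minimum, unless something else is named. On that footing the hydrogen shift has a barrier that comes to 42.8 kcal/mol above the reactant at its lowest located minimum, in electronic energy at ωB97M-V/def2-TZVP//B3LYP-D3(BJ)/def2-SVP in the gas phase. Now we go through the kinds of energy in turn. With zero-point energy included, we arrive at a barrier that comes to 39.9 kcal/mol above the reactant at its lowest located minimum, in electronic energy with zero-point energy at ωB97M-V/def2-TZVP//B3LYP-D3(BJ)/def2-SVP in the gas phase. Enthalpy brings us to a barrier that comes to 39.2 kcal/mol above the reactant at its lowest located minimum, in enthalpy at ωB97M-V/def2-TZVP//B3LYP-D3(BJ)/def2-SVP in the gas phase. Free energy gives us a barrier that comes to 40.9 kcal/mol above the reactant at its lowest located minimum, in free energy (harmonic, 1 atm) at ωB97M-V/def2-TZVP//B3LYP-D3(BJ)/def2-SVP in the gas phase.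

What about the soft vibrations? The treatment of low modes after Grimme gives each vibration an entropy between that of a harmonic oscillator and that of a free rotor, closer to the rotor the softer the vibration, while zero-point energy and enthalpy stay harmonic. Treated this way, the step has a barrier that comes to 40.7 kcal/mol above the reactant at its lowest located minimum, in free energy (low modes after Grimme, 1 atm) at ωB97M-V/def2-TZVP//B3LYP-D3(BJ)/def2-SVP in the gas phase.

Next we change the standard state. The harmonic treatment then gives a barrier that comes to 40.9 kcal/mol above the reactant at its lowest located minimum, in free energy (harmonic, 1 M) at ωB97M-V/def2-TZVP//B3LYP-D3(BJ)/def2-SVP in the gas phase. The low-mode treatment gives a barrier that comes to 40.7 kcal/mol above the reactant at its lowest located minimum, in free energy (low modes after Grimme, 1 M) at ωB97M-V/def2-TZVP//B3LYP-D3(BJ)/def2-SVP in the gas phase.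

Now we keep the geometries and change the level: one set of structures, the saddle point and the minima on both sides as optimised at B3LYP-D3(BJ)/def2-SVP, gives a barrier in electronic energy above the reactant at its lowest located minimum in the gas phase of 39.3 kcal/mol at B3LYP-D3(BJ)/def2-SVP, 40.7 kcal/mol at B3LYP-D3(BJ)/def2-TZVP, 42.6 kcal/mol at M06-2X/6-311+G(d,p), 42.9 kcal/mol at M06-2X/6-31G(d) and 42.8 kcal/mol at ωB97M-V/def2-TZVP. Let us set these against the level of the geometry itself. There, in electronic energy in the gas phase, the change from B3LYP-D3(BJ)/def2-SVP to B3LYP-D3(BJ)/def2-TZVP//B3LYP-D3(BJ)/def2-SVP raises the barrier, counted from the reactant at its lowest located minimum, by 1.4 kcal/mol. Our next comparison is this: in electronic energy in the gas phase, the change from B3LYP-D3(BJ)/def2-SVP to M06-2X/6-311+G(d,p)//B3LYP-D3(BJ)/def2-SVP raises the barrier, counted from the reactant at its lowest located minimum, by 3.3 kcal/mol. A further comparison stands beside it: in electronic energy in the gas phase, the change from B3LYP-D3(BJ)/def2-SVP to M06-2X/6-31G(d)//B3LYP-D3(BJ)/def2-SVP raises the barrier, counted from the reactant at its lowest located minimum, by 3.6 kcal/mol.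

Last, we surround the molecule with a continuum. At B3LYP-D3(BJ)/def2-SVP, in electronic energy, a conductor-like polarizable continuum model of acetonitrile in place of the gas phase moves the barrier, counted from the reactant at its lowest located minimum, by 0.1 kcal/mol: the two values count as about the same. We make a swap: at B3LYP-D3(BJ)/def2-SVP, in electronic energy, the SMD (solvation model based on density) continuum model of acetonitrile in place of the gas phase moves the barrier, counted from the reactant at its lowest located minimum, by 0.2 kcal/mol: the two values count as about the same. Then we change the solvent: at B3LYP-D3(BJ)/def2-SVP, in electronic energy, a conductor-like polarizable continuum model of toluene in place of the gas phase moves the barrier, counted from the reactant at its lowest located minimum, by 0.1 kcal/mol: the two values count as about the same. One more swap remains: at B3LYP-D3(BJ)/def2-SVP, in electronic energy, the SMD (solvation model based on density) continuum model of toluene in place of the gas phase moves the barrier, counted from the reactant at its lowest located minimum, by 0.0 kcal/mol: the two values count as about the same.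

Where does the step lead? The path ends with a reaction energy that comes to 3.6 kcal/mol between the minima at the two ends of the path, in electronic energy at B3LYP-D3(BJ)/def2-SVP in the gas phase. The step also has a reaction energy that comes to 2.0 kcal/mol between the minima at the two ends of the path, in electronic energy at ωB97M-V/def2-TZVP//B3LYP-D3(BJ)/def2-SVP in the gas phase.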